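Let us take the bonds as the opening item, class. In `C[C@H:1]1C[O:6][CH2:7][O:5]1` the bond C1-O6 forms, while C1-O5 breaks and O6-C7 breaks. The bond C7-O5 rises to a double bond. What do you get out of that? You get `C[C@H:1]1C[O:6]1` and `[O:5]=[CH2:7]`.

Look at the starting molecule as drawn. It is a ring of five atoms in which the methylene carbon C7 lies between the two oxygens, and C1 carries the methyl group. O6 is bonded to the ring carbon next to C1, so a ring of three atoms closes in one of the products. C7 and O5 leave as a separate molecule.

What does the saddle point look like? There the reacting atoms C1, O5, C7 and O6 form a ring of four atoms. The saddle point and the minima on both sides of it were optimised at B3LYP-D3(BJ)/def2-SVP, and every other level you will meet today is a single point on those geometries.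

Now the questions. How high is the barrier for this step, and how does the number differ among the levels? You need a convention to read any energy: barriers are counted from the minimum at the reactant end of the path; unless something else is named they are given in electronic energy, in the gas phase, at B3LYP-D3(BJ)/def2-SVP.

Here is the survey that you can write down: on the geometries optimised at B3LYP-D3(BJ)/def2-SVP, the saddle point's and those of the minima on both sides, the barrier in electronic energy above the minimum at the reactant end of the path in the gas phase comes to 79.8 kcal/mol at B3LYP-D3(BJ)/def2-SVP, 80.1 kcal/mol at B3LYP/def2-SVP, 88.9 kcal/mol at M06-2X/def2-TZVP and 84.9 kcal/mol at ωB97M-V/def2-TZVP.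

Take the levels one by one, starting with the one that keeps the basis set of the geometry. For that one, going from B3LYP-D3(BJ)/def2-SVP to B3LYP/def2-SVP//B3LYP-D3(BJ)/def2-SVP, in electronic energy in the gas phase, moves the barrier, counted from the minimum at the reactant end of the path, by 0.3 kcal/mol, which counts as about the same. And the energy between the two ends of the path? At the geometry's own level the calculation gives a reaction energy of 31.0 kcal/mol in electronic energy between the minima at the two ends of the path at B3LYP-D3(BJ)/def2-SVP in the gas phase. The single points yield a reaction energy of 30.5 kcal/mol in electronic energy between the minima at the two ends of the path at B3LYP/def2-SVP//B3LYP-D3(BJ)/def2-SVP in the gas phase.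

Next come the two levels with the other basis set. What happens with the first of them? Here going from B3LYP-D3(BJ)/def2-SVP to M06-2X/def2-TZVP//B3LYP-D3(BJ)/def2-SVP, in electronic energy in the gas phase, raises the barrier, counted from the minimum at the reactant end of the path, by 9.2 kcal/mol. Beside that barrier you find a reaction energy of 32.0 kcal/mol in electronic energy between the minima at the two ends of the path at M06-2X/def2-TZVP//B3LYP-D3(BJ)/def2-SVP in the gas phase.

One level remains. For it, going from B3LYP-D3(BJ)/def2-SVP to ωB97M-V/def2-TZVP//B3LYP-D3(BJ)/def2-SVP, in electronic energy in the gas phase, raises the barrier, counted from the minimum at the reactant end of the path, by 5.2 kcal/mol. Its single points come with a reaction energy of 32.2 kcal/mol in electronic energy between the minima at the two ends of the path at ωB97M-V/def2-TZVP//B3LYP-D3(BJ)/def2-SVP in the gas phase.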